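`Fc1cccc(CC[S@@H+:3][SiH2-:5])c1`

The bonds to make and break here are Si5-H3 and S3-H3, in this reaction: `Fc1cccc(CC[S@@H+:3][SiH2-:5])c1>>Fc1cccc(CC[S:3][SiH3:5])c1`. The step drawn here, read from left to right, is a shift of a hydrogen from sulfur to silicon in the Lewis adduct of a silylene with a single thiol molecule, the second half of the insertion into the S-H bond, computed in the gas phase.

Left side. The reactant is a benzene ring with two substituents meta to each other: a fluorine and a chain of two methylene groups. The end of that chain carries S3. S3 is drawn with three partners, namely the methylene carbon, Si5 and H3, and it bears a formal positive charge. Si5 is also drawn with three partners, S3 and two hydrogens, and it bears a formal negative charge. The two charges sit on neighbouring atoms of a molecule that is neutral overall.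

Right side. The product is a neutral sulfide with a silyl group on sulfur. S3 has two partners, the methylene carbon and Si5, and carries no formal charge. Si5 has four partners, S3 and three hydrogens, and carries no formal charge either. One of those three hydrogens is H3, which passes from S3 to Si5. Si5-H3 is the new bond, and S3-H3 is lost.

By reaction energy is meant the difference between the reactant and the product, each at its lowest located minimum; both levels are run on one set of geometries, from B3LYP-D3(BJ)/def2-SVP; electronic energies in the gas phase are used throughout. At B3LYP-D3(BJ)/def2-SVP this step's reaction energy is -44.2 kcal/mol; at ωB97M-V/def2-TZVP it is -45.0 kcal/mol: a shift of -0.8 kcal/mol. Within the class, over 141 counted steps, the median shift is -1.7 kcal/mol and eight of ten fall between -2.5 kcal/mol and -0.9 kcal/mol; this step is among those counted and lies over that span. With a further step of this class in hand, take 1.7 kcal/mol off its reaction energy at B3LYP-D3(BJ)/def2-SVP to estimate the one at ωB97M-V/def2-TZVP, give or take 0.8 kcal/mol, that span's farthest reach from its median; the margin is on the shift between the two levels alone, not on how accurate either level is. For this step the rule yields -44.2 kcal/mol less 1.7 kcal/mol, that is -45.9 kcal/mol; the calculation at ωB97M-V/def2-TZVP has -45.0 kcal/mol, a gap of 0.9 kcal/mol, outside the margin; taken over unchanged, the value at B3LYP-D3(BJ)/def2-SVP would lie 0.8 kcal/mol from the one at ωB97M-V/def2-TZVP: closer than the rule's estimate.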